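`FC(F)(F)/[CH:2]=[CH:9]/CCC/[CH:4]=[CH:5]/[CH:6]=[CH:7]/Cl`

A trifluoromethyl group sits on C2, which also bears one hydrogen and is double-bonded to C9. A chlorine atom sits on C7, at the end of the unit C4 to C7, where C4-C5 and C6-C7 are drawn double and C5-C6 is drawn single. C5 and C6 carry only hydrogen. A tether of three methylene groups links C9 to C4. The reaction as drawn is `FC(F)(F)/[CH:2]=[CH:9]/CCC/[CH:4]=[CH:5]/[CH:6]=[CH:7]/Cl>>FC(F)(F)[C@H:2]1[C@@H:9]2CCC[C@H:4]2[CH:5]=[CH:6][C@H:7]1Cl`. The step drawn here, read from left to right, is an intramolecular Diels-Alder reaction. In the drawn product, a five-membered ring is fused to a six-membered ring. Two bonds form, C4-C9 and C7-C2. The new bond C7-C2 joins the two carbons that bear the substituents, and the new bond C4-C9 joins the two carbons that bear the tether. C5-C6 rises to a double bond. C4-C5, C6-C7 and C9-C2 each drop to a single bond.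

The forecaster thought that the trifluoromethyl group would favour the cycloaddition. The forecaster reasoned that the short tether and the trans ring fusion would push the barrier above that of a reaction between two separate molecules. The forecaster also reasoned that the trifluoromethyl group and the chlorine would polarise C7-C2 most strongly. The forecaster thought that the pull of the tether on C4 and C9 would outweigh this polarisation; the forecaster concluded that C4-C9 would change before C7-C2. The forecaster expected a strongly exothermic reaction, so the transition state should come early. Both bonds were expected to form through one transition state with no intermediate, so the path should run in one stage.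

What follows is electronic energy at B3LYP-D3(BJ)/def2-SVP in the gas phase, with each barrier counted from the minimum at the reactant end of the path, wherever nothing else is named. Bond orders are Wiberg bond orders in the IAO basis. The bonds to look at are C4-C9 and C7-C2. 3% into the stretch of the path in which the bonds change, the electronic energy at B3LYP-D3(BJ)/def2-SVP in the gas phase stands at 12.5 kcal/mol above the minimum at the reactant end of the path; C4-C9 is 2.60 Å long (bond order 0.07), C7-C2 is 2.80 Å long (0.05). Where does the transition state lie? The transition state is reached at 48% of the stretch of the path in which the bonds change. The blind forecast that the transition state would be early holds: judged by how far the bond changes have come at the transition state, 37% on average (under 40% early, over 60% late), the transition state is early; the per cent of the stretch says where it lies on the way, which is another measure. How high is the climb to it? The calculation gives a barrier that comes to 25.7 kcal/mol above the minimum at the reactant end of the path, in electronic energy at ωB97M-V/def2-TZVP//B3LYP-D3(BJ)/def2-SVP in the gas phase, beside a barrier that comes to 21.9 kcal/mol above the minimum at the reactant end of the path, in electronic energy at B3LYP-D3(BJ)/def2-SVP in the gas phase. The blind forecast of 28.0 kcal/mol for the barrier in electronic energy above the minimum at the reactant end of the path at B3LYP-D3(BJ)/def2-SVP in the gas phase came out 6.1 kcal/mol too high. Do the two new bonds change one after the other? The blind forecast that C4-C9 would change before C7-C2 along the path has the numbers leaning in its favour: they put C4-C9 ahead, though not by enough on every measure for a firm call. On the form of the profile, the forecast that the path would run in one stage holds: the path runs in one stage. Attention returns to C4-C9 and C7-C2 near the close of the stretch. 97% into the stretch of the path in which the bonds change, the electronic energy at B3LYP-D3(BJ)/def2-SVP in the gas phase stands at 10.4 kcal/mol below the minimum at the reactant end of the path; C4-C9 is 1.59 Å long (bond order 0.94), C7-C2 is 1.80 Å long (0.88). From the point at 97% of that stretch the energy has 16.6 kcal/mol yet to fall to the minimum at the product end of the path. The step has a reaction energy of -27.0 kcal/mol between the minima at the two ends of the path, in electronic energy at B3LYP-D3(BJ)/def2-SVP in the gas phase.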